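A: Start with the drawing, `C[N:9]1C=C=[N:3][CH:2]1O`. It is a five-membered ring. C2 carries the hydroxyl group and a hydrogen, and it is bonded to both ring nitrogens, N3 and N9. N9 bears the methyl group. On the other side of the ring two carbons link N9 to N3, and the carbon next to N3 holds two cumulated double bonds.

B: And the product?

A: An open chain, `C/[N:9]=C/[C-]=[N+:3]=[CH:2]O`. C2-N9 breaks, and no new bond is drawn in exchange. N9 ends up as an imine nitrogen. N3 is drawn with a positive formal charge, the carbon beside it with a negative one. C2 keeps its hydroxyl group, and C2-N3 rises to a double bond, while the carbon-carbon double bond drops to a single bond.

B: What would somebody say who had only these two drawings?

A: A forecaster tried that. The forecaster reasoned that the cumulated unit inside a small ring should push toward opening. It reasoned that a product with separated formal charges should be costly in a medium that offers no help. The forecaster thought the hydroxyl group would support C2 as the ring opens. Weighing these, it guessed a barrier of ordinary height for a bond cleavage of this kind.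

B: And the position of the saddle point?

A: The forecaster argued that several atoms would have to rehybridise while the charge shifts, and that this shift would be finished only once the chain had stretched out. The saddle point should therefore look like the product. With a single bond cleaved and no intermediate in view, it expected the electrons to move in one sweep.

B: Then let us walk the path. Conventions, please.

A: For the energies, the level is B3LYP-D3(BJ)/def2-SVP in the gas phase and the energies are given in electronic energy, unless something else is named; a barrier is counted from the minimum at the reactant end of the path. For the bonds, bond orders are Wiberg bond orders in the IAO basis.

B: Where on the way does the top lie?

A: In the calculation, the transition state comes at 33% of the stretch of the path in which the bonds change.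

B: So, on the position?

A: The blind forecast that the transition state would be late does not hold: judged by how far the bond changes have come, the transition state is central.

B: Now look at the breaking bond beyond the top. Where does C2-N9 stand in the middle of the stretch?

A: There, 49% into the stretch of the path in which the bonds change, the electronic energy at B3LYP-D3(BJ)/def2-SVP in the gas phase stands at 4.5 kcal/mol above the minimum at the reactant end of the path; C2-N9 is 2.11 Å long (bond order 0.27).

B: And at the end of the stretch, with the ring open?

A: At that end, 100% into that stretch the energy stands at -1.9 kcal/mol; C2-N9 is 2.55 Å long (bond order 0.06).

B: Does anything interrupt the opening on the way?

A: As to the course of the path, the blind forecast that the path would run in one stage holds: along the path the bonds change in one stage.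

B: How high is the top itself?

A: The path shows a 5.3 kcal/mol barrier in electronic energy above the minimum at the reactant end of the path at B3LYP-D3(BJ)/def2-SVP in the gas phase. On the same geometries, the second method yields an 8.8 kcal/mol barrier in electronic energy above the minimum at the reactant end of the path at ωB97M-V/def2-TZVP//B3LYP-D3(BJ)/def2-SVP in the gas phase.

B: And the height that was put forward beforehand?

A: Regarding the height, the blind forecast of 27.0 kcal/mol for the barrier in electronic energy above the minimum at the reactant end of the path at B3LYP-D3(BJ)/def2-SVP in the gas phase came out 21.7 kcal/mol too high.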